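At the reactant end of the path, before any bond has started to change, the two molecules are still separate, and the step as drawn runs `[CH:4]#[N+:8][CH2-:7].C[N:9](C)/[CH:5]=[CH:3]/C=O>>C[N:9](C)[C@H:5]1[CH:4]=[N:8][CH2:7][C@@H:3]1C=O`. As drawn, from left to right, this step is a 1,3-dipolar cycloaddition of a nitrile ylide to an alkene.

What is the ylide partner? It is `[CH:4]#[N+:8][CH2-:7]`, a chain of three heavy atoms: C4, N8 and C7. C4 carries one hydrogen and is joined to N8 by a triple bond. N8 carries no hydrogen and bears the formal positive charge. C7 is a methylene end with the formal negative charge, joined to N8 by a single bond. The two ends of this chain are both carbon atoms.

What is the alkene partner? It is `C[N:9](C)/[CH:5]=[CH:3]/C=O`, and its double bond joins C5 and C3. Each of these two carbon atoms carries one hydrogen. C5 also bears the dimethylamino group through N9. C3 also bears the formyl group, whose carbon has no label and takes no part in the bond changes as drawn. One alkene carbon thus has a nitrogen directly on it, and the other has a carbonyl carbon directly on it.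

Which bonds change as drawn? Two bonds form. C4-C5 forms between the hydrogen-bearing end of the ylide and the alkene carbon with the dimethylamino group. C7-C3 forms between the methylene end and the alkene carbon with the formyl group. C5-C3 drops to a single bond. None of the drawn bonds breaks.

What stands at the product end? It is `C[N:9](C)[C@H:5]1[CH:4]=[N:8][CH2:7][C@@H:3]1C=O`, which holds a ring of five atoms, running C5, C4, N8, C7, C3 and back to C5. C4 still carries its one hydrogen and now shares a double bond with N8, while N8 and C7 are joined by a single bond. The drawn product has no formal charges.

Which groups does the ring carry? The dimethylamino group stands on C5 and the formyl group on C3, so the two groups sit on neighbouring ring atoms. Both of these carbon atoms are drawn as stereocentres, each with one hydrogen. C7 is a ring methylene.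

What shape does the path pass through between these ends? In the transition state the formyl group is turned s-cis to the reacting C5-C3 double bond.

Counted from the complex of the two partners, the energies are electronic, at B3LYP-D3(BJ)/def2-SVP in the gas phase; how far a bond has come is measured by the share made of its change in Wiberg bond order from end to end of the path. The step has a barrier of 13.5 kcal/mol and a reaction energy of -43.0 kcal/mol. The saddle point in numbers: C4-C5 2.22 Å (bond order 0.35) and C7-C3 2.51 Å (bond order 0.23).

The 166 steps of its class, computed alike, have a median of 23% for how far the two forming bonds have come at the saddle point, and eight of ten lie between 17% and 27%; here it is 30% on the mean: this step lies over the upper end of that span. Of these steps the half with a reaction energy of -61.9 kcal/mol or under has its saddle points at a median of 22%, the other half at 24%: in this class the bonds have come less far at the saddle points of the more downhill steps; this step is of the less downhill half. Three classes computed alike, in the order of their median reaction energies, each with that median and with the median of how far the bonds have come at its saddle points: this step's own class, 166 steps: -61.9 kcal/mol, 23%; 66 steps of the kind a transfer of two hydrogens from formic acid to a carbonyl group, drawn as one step: -17.7 kcal/mol, 42%; 54 steps of the kind an ester pyrolysis (syn elimination of an acid from a carboxylic or carbonic ester): +9.6 kcal/mol, 53%. In this step's class the bonds have come within 6 points of the class's median in eight of ten or more of the steps: so much to allow for on a next step of the class; less far the more downhill that next step is. For steps much like this one the more reliable ωB97M-V/def2-TZVP puts the reaction energy about 11 kcal/mol lower than B3LYP-D3(BJ)/def2-SVP does, which would make it about -54 kcal/mol for this step. At ωB97M-V/def2-TZVP the median reaction energy for this step's class would be about -70 kcal/mol in place of -61.9 kcal/mol.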